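In `CO[C:4]1=[N:6][C@H:1](c2ccc([N+](=O)[O-])cc2)[CH2:5]1>>CO[C:4](/[N:6]=[CH:1]/c1ccc([N+](=O)[O-])cc1)=[CH2:5]`, a methoxy group sits on C4, a para-nitrophenyl group and one hydrogen sit on C1, and C5 is a methylene carbon. The reactant holds a four-membered ring of three carbons and one nitrogen. Around that ring, C4 is double-bonded to N6, N6 is single-bonded to C1, C1 is single-bonded to C5, and C5 is single-bonded to C4. C1 is the one stereocentre as drawn, and C4 bears no hydrogen. The drawn product is an open chain of the same atoms: C5 is a terminal methylene carbon double-bonded to C4, C4 bears the methoxy group and is single-bonded to N6, and N6 is double-bonded to C1, which bears the aryl group and one hydrogen. C1 has three neighbours in the drawn product and is no stereocentre there. Setting the two drawings side by side gives the bond changes. C1-C5 breaks. C5-C4 rises to a double bond, N6-C1 rises to a double bond, and C4-N6 drops to a single bond. One bond breaks and none forms, and the other three changes are changes of order between atoms already joined. The chain reads C5, C4, N6, C1 from the methylene end to the carbon that bears the aryl group. Its two double bonds are joined through the C4-N6 single bond. All of these changes belong to the same step, with one saddle point between the minimum at the ring end and the minimum at the chain end. How high is that saddle point?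

Each number in a solvent rests on single points at the gas-phase geometries, in electronic energy at B3LYP-D3(BJ)/def2-SVP, and is set against the gas phase; the barrier is counted from the minimum at the reactant end of the path; up to 0.5 kcal/mol counts as about the same. The calculation finds a barrier of 29.5 kcal/mol in the gas phase for the opening of the ring. The conductor-like model raises the barrier by 1.0 kcal/mol in acetonitrile and raises it by 0.6 kcal/mol in toluene. SMD raises the barrier by 1.8 kcal/mol in acetonitrile and raises it by 1.2 kcal/mol in toluene. Between the conductor-like model and SMD the barrier differs most for acetonitrile: by 0.8 kcal/mol, SMD's being the higher. Charges are IAO charges. The labelled atoms are C1, the ring carbon bearing the aryl group and one hydrogen; C4, the ring carbon bearing the methoxy group; C5, the methylene carbon; and N6, the ring nitrogen; C1-C5 breaks, C5-C4 and N6-C1 rise to double bonds, and C4-N6 drops to a single bond. At the transition state the labelled atoms bear about as much charge, signs aside, as at the reactant end of the path. Take 100 steps computed alike whose labelled atoms bear about as much charge, signs aside, at the transition state: acetonitrile in the conductor-like model lowers the barrier in 48 of them, leaves it about the same in 35 and raises it in 17; this step is among the 17 with the higher barrier; in SMD acetonitrile raises this step's barrier.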